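The bonds to be made and broken are read off the labelled atoms of this reaction: `[N-:5]=[N+:4]=[O:8].COC(=O)C1=CC(=O)[CH:1]=[CH:3]C1=O>>COC(=O)C1=CC(=O)[C@@H:1]2[O:8][N:4]=[N:5][C@@H:3]2C1=O`. The step drawn here, read from left to right, is a 1,3-dipolar cycloaddition of nitrous oxide to an alkene.

Two bonds have to be made, O8-C1 and N5-C3, and no bond is drawn as breaking outright. Two others change as drawn: O8-N4 drops to a single bond, and C1-C3 drops to a single bond. The N5-N4 bond is drawn as a double bond on both sides of the arrow.

One molecule, `[N-:5]=[N+:4]=[O:8]`, is nitrous oxide, a chain of three atoms with N5 at one end, N4 in the centre and O8 at the other end. N4 is joined to each end by a double bond. As drawn, N4 carries the formal positive charge, N5 the formal negative charge, and O8 is neutral.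

The other molecule, `COC(=O)C1=CC(=O)[CH:1]=[CH:3]C1=O`, is a quinone: a six-membered carbon ring with two ketone carbonyl groups opposite each other and a ring double bond on each side between them. One of these double bonds is C1-C3, the alkene that reacts. C1 and C3 each bear one hydrogen, and each is bonded to a ring carbonyl carbon. The other ring double bond has a methyl ester group on one of its carbons and a hydrogen on the other. The ester-bearing carbon is bonded to the carbonyl carbon next to C3, and the carbonyl carbon next to C1 is bonded to the ring carbon with the hydrogen. The ester group, the two ring carbonyl groups and this second ring double bond stand outside the list of bonds that change.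

In the product, `COC(=O)C1=CC(=O)[C@@H:1]2[O:8][N:4]=[N:5][C@@H:3]2C1=O`, a new ring runs C1, O8, N4, N5, C3 and back to C1, and it shares the C1-C3 bond with the carbon ring. C1 bears O8 and C3 bears N5, each with its hydrogen, and both are drawn as stereocentres. The product carries no formal charges.

In this class two molecules meet at the saddle point; level, geometries and harmonic frequencies: B3LYP-D3(BJ)/def2-SVP; ideal gases, 298.15 K, 1 atm each; barriers count from the separated molecules. Added here are the changes in zero-point energy and thermal enthalpy and the entropy term, which is minus the temperature times the change in entropy. 25.7 kcal/mol in electronic energy, 37.4 kcal/mol in free energy: a correction of +11.7 kcal/mol. Two molecules become one unit at the saddle point, so free motion turns into vibration: the entropy term alone comes to +11.8 kcal/mol. Four in five of 76 counted reactions of the class show a correction from +11.7 kcal/mol to +12.3 kcal/mol, median +12.0 kcal/mol; here it lies at the lower end of that range. What to try on a further reaction of the class: add 12.0 kcal/mol, allow a margin of 0.3 kcal/mol; at least four cases in five stayed inside that. For this reaction the sum is 37.7 kcal/mol, the computed barrier 37.4 kcal/mol: a gap of 0.3 kcal/mol, inside the margin.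

How often such an estimate holds was counted on some computed cases of the class; for further cases it may hold less often.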